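Start at the reactant end of the path and accept only what the drawing shows: `C[BH-:8](C)[N+:9](c1ccoc1)=[CH2:4]>>C[B:8](C)[N:9](c1ccoc1)[CH3:4]`. As drawn, from left to right, this step is a hydride shift from boron to carbon in the Lewis adduct of a borane and an imine. The step starts from the Lewis adduct of the borane and the imine, and the B-N bond stays; the saddle point and the path are computed here for that adduct alone, in the gas phase.

Now read the left side atom by atom. B8 bears a formal negative charge, and beside N9 it holds three groups: two methyl groups and the hydrogen H8. N9 bears a formal positive charge. It is bonded to B8, to the ring and to C4, and the link to C4 is drawn double, so C4 is a methylene end with two hydrogens of its own. The ring has five atoms, four of carbon and one of oxygen. Its link to N9 runs through a carbon that has no bond to the oxygen. The right side has no formal charges. There B8 carries three groups: the two methyl groups and N9. C4 now holds the former H8 as a third hydrogen and has become a methyl group on N9.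

Compare the two sides and the changes can be named. H8-C4 forms. B8-H8 breaks. C4-N9 drops to a single bond. What the drawing leaves open is the height of the barrier and the place of the transition state, and those need a calculation. The setting, unless another is named: electronic energy, B3LYP-D3(BJ)/def2-SVP, the gas phase, with a barrier measured from the minimum at the reactant end of the path. The charges are IAO charges and the bond orders are of Wiberg's kind, in the IAO basis.

Look at H8 itself: how far does it stand from C4 and from B8 at the top of the climb, and at what energy? The point at 25% of the stretch of the path in which the bonds change has an electronic energy at B3LYP-D3(BJ)/def2-SVP in the gas phase of 23.9 kcal/mol above the minimum at the reactant end of the path, with 1.89 Å for H8-C4 (bond order 0.11), 1.27 Å for B8-H8 (0.75). Where along the path does the transition state for moving H8 lie? 25% of the stretch of the path in which the bonds change lies before the transition state. And where does it lie by the bond orders of H8-C4 and B8-H8? At the transition state the two forming and breaking bonds stand, on average, at 16% of their change in bond order; under 40% counts as early and over 60% as late, so it is early; the per cent of the stretch measures something else, the place on the way. How high is the barrier for moving H8 from B8 to C4? The path carries a barrier of 23.9 kcal/mol in electronic energy above the minimum at the reactant end of the path at B3LYP-D3(BJ)/def2-SVP in the gas phase, and beside it stands a barrier of 22.9 kcal/mol in electronic energy above the minimum at the reactant end of the path at ωB97M-V/def2-TZVP//B3LYP-D3(BJ)/def2-SVP in the gas phase. The path has a single stage.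

Test H8-C4 and B8-H8 again: what do they measure at the next point on the path? The point at 76% of the stretch of the path in which the bonds change has an electronic energy at B3LYP-D3(BJ)/def2-SVP in the gas phase of 1.1 kcal/mol above the minimum at the reactant end of the path, with 1.15 Å for H8-C4 (bond order 0.76), 1.68 Å for B8-H8 (0.14). At 76% of that stretch the path is not yet at its end: the energy there lies 39.3 kcal/mol above the minimum at the product end of the path. The step has a -38.2 kcal/mol reaction energy in electronic energy between the minima at the two ends of the path at B3LYP-D3(BJ)/def2-SVP in the gas phase.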